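A: Start with what sits on the reacting atoms in `CO[C@:8]12[CH:1]=[CH:3][C@H:10]([C:9](=O)[O:4]1)[CH:11]=[C:2]2SC>>CO[c:8]1[cH:1][cH:3][cH:10][cH:11][c:2]1SC.O=[C:9]=[O:4]`. C8 carries the methoxy group and is joined to O4 of the lactone bridge, and its neighbour C2 carries the methylthio group.

B: And the other end of that bridge?

A: There C9, the carbonyl carbon, is joined to C10, which bears one hydrogen. C1 and C3 share a double bond, and so do C2 and C11.

B: Which bonds have to go?

A: C10-C9 breaks and C8-O4 breaks, so C9 leaves with O4 as carbon dioxide, and C8, C1, C3, C10, C11 and C2 end up in a benzene ring. The step drawn here, read from left to right, is a retro-Diels-Alder loss of carbon dioxide from the bicyclic adduct of a 2-pyrone and an alkyne.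

B: What would one expect from those structures alone?

A: The forecaster reasoned that the benzene ring and the carbon dioxide would stabilize the product side so strongly that the transition state should be reached early.

B: And which of the two bonds should go first?

A: The forecaster reasoned that the methoxy group on C8 and the methylthio group on C2 could donate electron density to a carbon losing its bond to O4 (mistakenly in the case of the methylthio group, whose lone pair feeds C11 and not C8), so C8-O4 should lengthen first and C10-C9 should follow. The forecaster expected the two bonds to break out of unison within one continuous stage, with no intermediate.

B: And the height of the barrier?

A: The forecaster thought the donating substituents and the driving force would lower it relative to an unsubstituted case.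

B: Then follow the path from the reactant end.

A: The level is B3LYP-D3(BJ)/def2-SVP in the gas phase and the energies are given in electronic energy, unless something else is named; a barrier is counted from the minimum at the reactant end of the path. Bond orders are Wiberg bond orders in the IAO basis and charges are IAO charges. Look at C10-C9 and C8-O4 there: at 1% of the stretch of the path in which the bonds change the electronic energy at B3LYP-D3(BJ)/def2-SVP in the gas phase is 2.5 kcal/mol above the minimum at the reactant end of the path, with C10-C9 at 1.55 Å (bond order 0.89), C8-O4 at 1.57 Å (0.76).

B: Where does the transition state lie?

A: The transition state lies at 34% of the stretch of the path in which the bonds change. The blind forecast that the transition state would be early holds: judged by how far the bond changes have come at the transition state, 36% on average (under 40% early, over 60% late), the transition state is early; the per cent of the stretch says where it lies on the way, which is another measure.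

B: Do C8-O4 and C10-C9 change together or one after the other?

A: The blind forecast that C8-O4 would change before C10-C9 along the path holds: along the path C8-O4 changes before C10-C9. Bond by bond, C8-O4 reaches half of its change at 32% of the stretch of the path in which the bonds change, and C10-C9 reaches half of its change at 56% of that stretch. For the path as a whole, the blind forecast that the path would run in one stage holds: the path runs in one stage.

B: How high is the climb?

A: The calculation gives a 13.1 kcal/mol barrier in electronic energy above the minimum at the reactant end of the path at ωB97M-V/def2-TZVP//B3LYP-D3(BJ)/def2-SVP in the gas phase. Beside it stands an 8.9 kcal/mol barrier in electronic energy above the minimum at the reactant end of the path at B3LYP-D3(BJ)/def2-SVP in the gas phase. The blind forecast of 27.0 kcal/mol for the barrier in electronic energy above the minimum at the reactant end of the path at B3LYP-D3(BJ)/def2-SVP in the gas phase was 18.1 kcal/mol too high.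

B: And C10-C9 and C8-O4 at the close of the stretch?

A: Look at C9 and O4 now: at 99% of the stretch of the path in which the bonds change the electronic energy at B3LYP-D3(BJ)/def2-SVP in the gas phase is 24.4 kcal/mol below the minimum at the reactant end of the path, with C10-C9 at 2.41 Å (bond order 0.08), C8-O4 at 2.40 Å (0.02). At 99% of that stretch the path is not yet at its end: the energy there lies 26.7 kcal/mol above the minimum at the product end of the path. The step has a reaction energy in electronic energy between the minima at the two ends of the path at B3LYP-D3(BJ)/def2-SVP in the gas phase that comes to -51.1 kcal/mol. B3LYP-D3(BJ)/def2-SVP puts this step's reaction energy too low: on the same geometries ωB97M-V/def2-TZVP gives -44.1 kcal/mol.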